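What could the forecaster see, and what stayed hidden from it? It had the structures, the bonds that change, the level, the medium and the question, and it had no number of the calculation. The step as drawn is `COC(=O)[N:1]=[N+:7]=[N-:6].FC(F)[C:8]#[CH:9]>>COC(=O)[n:1]1[n:7][n:6][c:8](C(F)F)[cH:9]1`. As drawn, from left to right, this step is a 1,3-dipolar cycloaddition of an azide to an alkyne. Partner A is `COC(=O)[N:1]=[N+:7]=[N-:6]`, which bears N1, N6 and N7, and partner B is `[CH:9]#[C:8]C(F)F`, which bears C8 and C9.

What can be read off these structures with certainty? N1 bears the methoxycarbonyl group, N7 stands between N1 and N6, and N6 is the end of the azide chain. C8 bears the difluoromethyl group, and C9 is the alkyne carbon that carries a hydrogen. The bonds N1-C9 and N6-C8 form. The drawn product is a five-membered ring of three nitrogens and two carbons. Anything beyond that has to be inferred.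

The forecaster reasoned that the ester group on N1 would make the azide electron-poor. It expected the empty orbital of the azide to be lowered, and it expected that orbital to pair with the filled orbital of the alkyne. The forecaster reasoned that N6 would be the more electrophilic end of the azide. It expected N6-C8 to be the shorter of the two new bonds at the transition state, and it expected N1-C9 to be the longer. The forecaster judged that both lengths would stay above the single-bond values of the product. It concluded that the ring would be only partly formed, and it judged the transition state central.

What about the height of the climb? The forecaster reasoned that the difluoromethyl group on C8 would work against the pairing of those two orbitals. It expected that group to do little to lower the barrier. It reasoned that a free-energy barrier would carry the entropy cost of bringing two molecules together. The forecaster concluded with one figure for that barrier.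

What has to be known to test all this? Geometry can come before energy: how long are the two new bonds at the saddle point? The optimised structure has an N1-C9 distance of 2.17 Å at the transition state. The forecast of 2.35 Å for N1-C9 came out 0.18 Å too long. The other new bond comes with an N6-C8 distance of 2.20 Å. The forecast of 2.15 Å for N6-C8 came out 0.05 Å too short, which counts as a hit. How do such lengths compare with the finished bonds? The yardstick is an N1-C9 distance of 1.37 Å at the product end of the path, beside an N6-C8 distance of 1.37 Å.

A length leaves open how much bonding there is. Charges are IAO charges and bond orders are Wiberg bond orders in the IAO basis, at B3LYP-D3(BJ)/def2-SVP. The calculation assigns a bond order of 0.27 for N1-C9 at the transition state and a bond order of 0.28 for N6-C8. Inside the partners the computed values are a bond order of 2.19 for N7-N6 and a bond order of 2.55 for C9-C8. Do the two new bonds keep pace with each other? N1-C9 and N6-C8 are about equally far along at the transition state, with a synchronicity of 0.99 at the transition state. And where on the way from reactants to product does that place the saddle point? The two forming bonds have made 22% of their change in bond order on average at the transition state. The blind forecast that the transition state would be central does not hold: this is an early transition state. How many stages does the path need? The path has a single stage.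

That leaves the energy. The setting, unless another is named: free energy (harmonic, 1 atm), ωB97M-V/def2-TZVP//B3LYP-D3(BJ)/def2-SVP, the gas phase, with a barrier measured from the separated molecules. Does the step pay off once it is over? The calculation returns a reaction energy that comes to -53.4 kcal/mol in free energy (harmonic, 1 atm) between the separate, relaxed molecules of the two sides at ωB97M-V/def2-TZVP//B3LYP-D3(BJ)/def2-SVP in the gas phase. Where does the cost of reaching the saddle point sit? The electronic distortion energy of partner B at B3LYP-D3(BJ)/def2-SVP in the gas phase, 6.8 kcal/mol, is smaller than that of partner A, 18.9 kcal/mol. And what do the distortions and the interaction of the partners come to? The 18.9 kcal/mol of electronic energy to distort partner A, the 6.8 kcal/mol of electronic energy to distort partner B and the electronic interaction energy of -13.0 kcal/mol between them add up to the barrier of 12.7 kcal/mol in electronic energy above the separated molecules at B3LYP-D3(BJ)/def2-SVP in the gas phase. One more height remains to be asked for. The climb in free energy comes to a barrier of 30.9 kcal/mol in free energy (harmonic, 1 atm) above the separated molecules at ωB97M-V/def2-TZVP//B3LYP-D3(BJ)/def2-SVP in the gas phase. The blind forecast of 28.0 kcal/mol for the barrier in free energy (harmonic, 1 atm) above the separated molecules at ωB97M-V/def2-TZVP//B3LYP-D3(BJ)/def2-SVP in the gas phase came out 2.9 kcal/mol too low.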